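`C[CH:6]=[C:5]=O.FC(F)(F)c1ccc([CH:1]=[O:3])cc1`

Notes to self, reading the drawing: on the left, C6 carries a methyl group and one hydrogen and is double-bonded to C5, while C1 in the other molecule carries one hydrogen and a benzene ring and is double-bonded to O3: `C[CH:6]=[C:5]=O.FC(F)(F)c1ccc([CH:1]=[O:3])cc1>>C[C@H:6]1[C:5](=O)[O:3][C@H:1]1c1ccc(C(F)(F)F)cc1`. The step drawn here, read from left to right, is a [2+2] cycloaddition of a ketene with a carbonyl compound to a beta-lactone.

The left side holds two separate molecules. The ketene, `C[CH:6]=[C:5]=O`, has a second double bond at C5, to its own oxygen, and C5 bears no hydrogen. The aldehyde, `O=Cc1ccc(C(F)(F)F)cc1`, has its formyl group and a trifluoromethyl group in para positions on the benzene ring. The right side is one molecule, `C[C@H]1C(=O)O[C@H]1c1ccc(C(F)(F)F)cc1`, and it contains a four-membered ring. With labels it is `C[C@H:6]1[C:5](=O)[O:3][C@H:1]1c1ccc(C(F)(F)F)cc1`.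

Two bonds are new on the product side: C6-C1 forms between the methyl-bearing carbon of the ketene and the aldehyde carbon, and C5-O3 forms between the carbon that bears the ketene oxygen and the aldehyde oxygen. No bond is broken outright in the drawing. C6-C5 drops to a single bond, and C1-O3 drops to a single bond. O3 is the ring oxygen of the product, and C5 is the carbonyl carbon of a cyclic ester. C6 and C1 each bear four different groups in the product and are stereocentres, and the drawing gives each a defined configuration.

All energies are electronic energies in the gas phase; one set of geometries, optimised at B3LYP-D3(BJ)/def2-SVP, serves both levels; each reaction energy is taken between the separate, relaxed molecules of the two sides. For this step the calculation gives a reaction energy of -30.6 kcal/mol at B3LYP-D3(BJ)/def2-SVP and of -25.0 kcal/mol at B3LYP-D3(BJ)/def2-TZVP; the shift is +5.6 kcal/mol. Among the 383 steps counted for this class, shifts run from +5.4 kcal/mol to +7.4 kcal/mol in eight cases of ten, with a median of +6.3 kcal/mol; this step is among those counted and lies inside that span. For a further step of this class, the class's rule gives its reaction energy at B3LYP-D3(BJ)/def2-TZVP as the one at B3LYP-D3(BJ)/def2-SVP plus 6.3 kcal/mol, give or take 1.1 kcal/mol, that span's farthest reach from its median; the margin is on the shift between the two levels alone, not on how accurate either level is. This step by the rule: -30.6 kcal/mol plus 6.3 kcal/mol comes to -24.3 kcal/mol; the value computed at B3LYP-D3(BJ)/def2-TZVP is -25.0 kcal/mol; the difference, 0.7 kcal/mol, is inside the margin. This step's reaction energy is better taken from ωB97M-V/def2-TZVP, which on the same geometries gives -32.4 kcal/mol.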